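A: In `c1(c(O)c(ccc1)C(=O)Nc1c[n:1]c2ccccc2c1)Cl.[Br:5][CH2:4]C=C>>c1ccc2[n+:1]([CH2:4]C=C)cc(NC(c3cccc(c3O)Cl)=O)cc2c1.[Br-:5]` N1 is a ring nitrogen bonded to two ring carbons: one carries hydrogen, the other is a fusion carbon shared with the second ring. The ring carbon next but one to N1 carries the amide nitrogen. C4 is a methylene carbon with Br5 on one side and the alkene on the other.

B: Which bonds change?

A: N1-C4 forms and C4-Br5 breaks.

What happens here is an SN2 attack on an alkyl halide by a pyridine-type ring nitrogen.

B: How high is the barrier for that? And what kind of energy do we quote, counted from which zero?

A: For the numbers, energies are gas-phase electronic energy, counted from the isolated molecules, unless said otherwise. Both energies and geometries stem from a neural network potential, OrbMol v2. The computation returns a barrier of 29.7 kcal/mol, in electronic energy, above the separated molecules. A single starting conformer underlies the barrier.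

B: That is the bare electronic energy. What happens to the number in free energy?

A: In free energy (Grimme's treatment of low modes, at 298 K and 1 atm), the barrier counted from the separate molecules is 13.8 kcal/mol above its value in electronic energy.

B: What exactly is the treatment of the low modes?

A: Each vibration's entropy is placed between that of a harmonic oscillator and that of a free rotor, the softer the vibration the closer to the rotor, while zero-point energy and enthalpy stay harmonic.

B: And the barrier of that kind?

A: For this saddle point the free-energy figure is a barrier of 43.5 kcal/mol, in free energy, above the separate molecules.

B: Is there a second zero to count from?

A: Yes, the two partners also form a minimum of their own on the reactant side. From the complex of the two partners the electronic barrier is 5.4 kcal/mol higher than from the separate molecules. From that zero, the computed figure is a barrier of 35.1 kcal/mol, in electronic energy, above the complex of both partners.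

B: And the free energy from that same zero?

A: There the saddle point stands at a barrier of 36.2 kcal/mol, in free energy, above the partners' complex. The potential aims to copy ωB97M-V in def2-TZVPD.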